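`C/[CH:2]=[CH:9]/[CH:6]=[CH2:8].Fc1cccc(C[CH:3]=[O:7])c1`

Both reactions use the same aldehyde, `[O:7]=[CH:3]Cc1cccc(F)c1`, with carbonyl carbon C3 and carbonyl oxygen O7. Both also use the same four diene carbons: double bonds at C2-C9 and C6-C8, joined by a single bond at C9-C6. For anyone planning this ring closure, the drawing is the place to begin. The methyl member runs as `C/[CH:2]=[CH:9]/[CH:6]=[CH2:8].Fc1cccc(C[CH:3]=[O:7])c1>>C[C@H:2]1[CH:9]=[CH:6][CH2:8][O:7][C@@H:3]1Cc1cccc(F)c1`.

Two new bonds form, C2-C3 and C8-O7, and the six atoms C2, C9, C6, C8, O7 and C3 end up in one ring. The bonds C3-O7, C2-C9 and C6-C8 each drop to a single bond, and C9-C6 rises to a double bond.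

One thing is changed: the group on C2. The methyl member starts from `[CH2:8]=[CH:6]/[CH:9]=[CH:2]/C`, and the fluoro member starts from `[CH2:8]=[CH:6]/[CH:9]=[CH:2]/F`. C2 gains a bond in this reaction, and the swapped group sits directly on that reacting atom. The products are `C[C@H:2]1[CH:9]=[CH:6][CH2:8][O:7][C@@H:3]1Cc1cccc(F)c1` and `Fc1cccc(C[C@@H:3]2[O:7][CH2:8][CH:6]=[CH:9][C@H:2]2F)c1`, each with the group still on C2, next to C3 in the ring.

A swap at that spot leaves several practical questions open. How high is the barrier with each group? Does C2-C3 get as far in one member as in the other, and what about C8-O7? What charge does C2 carry? Where does each reaction end?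

The barrier comes up first, and what follows is electronic energy at ωB97M-V/def2-TZVP on geometries from B3LYP-D3(BJ)/def2-SVP in the gas phase, with each barrier counted from the separated molecules, wherever nothing else is named. Going from the methyl member to the fluoro member lowers the barrier in electronic energy above the separated molecules at ωB97M-V/def2-TZVP//B3LYP-D3(BJ)/def2-SVP in the gas phase by 1.1 kcal/mol, from 26.2 kcal/mol to 25.1 kcal/mol.

Now for the two transition states. The methyl member has its reacting atoms in a ring of six atoms, exo. The fluoro member has its reacting atoms in a ring of six atoms, exo. To follow the bonds and atoms there, charges are IAO charges and bond orders are Wiberg bond orders in the IAO basis, at B3LYP-D3(BJ)/def2-SVP.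

The bond to look at is C2-C3, made at the carbon that carries the swapped group. Then comes C8-O7, at the other end of the diene. The two members are about the same in the share of its change in bond order that C2-C3 has made, the share of its change in bond order that C8-O7 has made, the charge on C8, the charge on C3 and the charge on O7, all at the transition state.

That leaves C2 itself, the carbon holding the group. The charge on C2 at the transition state of the methyl member, -0.14 e, is more negative than that at the transition state of the fluoro member, 0.14 e. As for the position of each transition state along its path, the transition state is central in both members.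

Then there is the end of the step, with the ring closed. The reaction energy in electronic energy between the separate, relaxed molecules of the two sides at ωB97M-V/def2-TZVP//B3LYP-D3(BJ)/def2-SVP in the gas phase for the fluoro member, -29.4 kcal/mol, is lower than that for the methyl member, -26.9 kcal/mol.

Last comes the barrier once more: the barrier in electronic energy above the separated molecules at B3LYP-D3(BJ)/def2-SVP in the gas phase for the fluoro member, 18.4 kcal/mol, is lower than that for the methyl member, 19.7 kcal/mol.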